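The question: starting from the drawn structures, which bonds change in `CC[C:7]#[N+:2][N-:3]c1ccccc1.CO[C:5]#[CH:1]>>CC[c:7]1[n:2][n:3](-c2ccccc2)[c:5](OC)[cH:1]1`, where does its transition state lie, and how high is its barrier?

Start with `CC[C:7]#[N+:2][N-:3]c1ccccc1`. An ethyl group sits on C7, and a phenyl ring sits on N3. Between these two atoms stands N2, which carries the formal positive charge and is triple-bonded to C7, while N3 carries the formal negative charge. The partner is `CO[C:5]#[CH:1]`. Here a methoxy group sits on C5 through its oxygen, a hydrogen sits on C1, and C5 and C1 are joined by a triple bond. Each reactant thus offers two reacting ends: C7 and N3 in one, C1 and C5 in the other. As drawn, C7 is joined to C1 and N3 to C5, so two bonds form: C7-C1 and N3-C5. The ethyl group stays on C7, the phenyl ring on N3, the methoxy group on C5 and the hydrogen on C1. The product, `CCc1cc(OC)n(-c2ccccc2)n1`, is a five-membered ring.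

As drawn, from left to right, this step is a 1,3-dipolar cycloaddition of a nitrile imine to an alkyne.

Two conventions are needed to follow the path. What follows is electronic energy at B3LYP-D3(BJ)/def2-SVP in the gas phase wherever nothing else is named, with each barrier counted from the complex of the two partners. Further, by bond order is meant the Wiberg bond order in the IAO basis, by charge the IAO charge.

The atoms to watch are C7 and C1 on one side, N3 and C5 on the other. 1% into the stretch of the path in which the bonds change, the electronic energy at B3LYP-D3(BJ)/def2-SVP in the gas phase stands at 8.5 kcal/mol above the complex of the two partners; C7-C1 is 2.64 Å long (bond order 0.07), N3-C5 is 2.59 Å long (0.07).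

Where does the transition state lie? The transition state lies at 18% of the stretch of the path in which the bonds change.

How high is the barrier at that point? The climb comes out as a 10.2 kcal/mol barrier above the complex of the two partners, in electronic energy at B3LYP-D3(BJ)/def2-SVP in the gas phase. Beside it stands a 12.0 kcal/mol barrier above the complex of the two partners, in electronic energy at ωB97M-V/def2-TZVP//B3LYP-D3(BJ)/def2-SVP in the gas phase.

Is this transition state early or late? Early or late is judged here by the bond orders: on average the two forming bonds have come 13% of their way at the transition state (early under 40%, late over 60%), which makes it early; the place on the way, in per cent of the stretch, is a second measure. The path has a single stage.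

Beyond the barrier, C7, C1, N3 and C5 are the atoms to read again. 77% into the stretch of the path in which the bonds change, the electronic energy at B3LYP-D3(BJ)/def2-SVP in the gas phase stands at 55.7 kcal/mol below the complex of the two partners; C7-C1 is 1.61 Å long (bond order 1.06), N3-C5 is 1.71 Å long (0.88).

The path goes on beyond the point at 77% of that stretch: the energy there is still 51.6 kcal/mol above the minimum at the product end of the path. The calculation gives a reaction energy of -107.3 kcal/mol between the minima at the two ends of the path, in electronic energy at B3LYP-D3(BJ)/def2-SVP in the gas phase.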